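Which bonds have to be made and broken in `[CH3:7][OH:1].C/[N:8]=[CH:5]/c1ccc(Cl)cc1>>[CH2:7]=[O:1].C[NH:8][CH2:5]c1ccc(Cl)cc1`, and what sits at the reacting atoms?

As drawn, from left to right, this step is an uncatalysed transfer of two hydrogens from an alcohol to an imine.

Four bonds to hydrogen are on the list of changes: H7-C7 and O1-H1 break, while H7-C5 and H1-N8 form. Two bonds between heavy atoms stay in place and change their order: C7-O1 rises to a double bond and C5-N8 drops to a single bond.

The alcohol is methanol, `[CH3:7][OH:1]`. Its carbon C7 carries three hydrogens, and H7 is the one transferred; the other two stay on C7. Its oxygen O1 carries H1 as its one hydrogen. The two hydrogens that leave this molecule therefore stand on neighbouring atoms, joined by the bond C7-O1.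

The imine is `C/[N:8]=[CH:5]/c1ccc(Cl)cc1`. Its double bond joins C5 and N8, which are the two atoms that receive a hydrogen: H7 goes to the carbon C5 and H1 goes to the nitrogen N8. In the imine, N8 carries a methyl group and no hydrogen, while C5 carries one hydrogen and a chlorophenyl group. The benzene ring of that group has six carbons, with chlorine on the carbon para to the imine substituent. Neither the methyl group, nor the ring, nor the chlorine has a bond on the list of changes.

New in the products are the carbon-oxygen double bond of formaldehyde, `[CH2:7]=[O:1]`, whose oxygen bears no hydrogen, and the secondary amine `C[NH:8][CH2:5]c1ccc(Cl)cc1`, whose nitrogen now bears H1 beside its methyl group and whose carbon C5 is now a methylene group bearing the former H7.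

Counted from the separated molecules; in this class two molecules meet at the saddle point; all at B3LYP-D3(BJ)/def2-SVP, geometries and harmonic frequencies too, as ideal gases at 298.15 K and 1 atm each.

The Gibbs free energy of activation is the electronic barrier plus the changes in zero-point energy and thermal enthalpy, plus the entropy term, which is minus the temperature times the change in entropy.

The barrier goes from 21.3 kcal/mol in electronic energy to 31.5 kcal/mol in free energy: by +10.2 kcal/mol.

Two molecules become one unit at the saddle point, so free motion turns into vibration: the entropy term alone comes to +12.4 kcal/mol.

Four in five of 76 counted reactions of the class show a correction from +10.0 kcal/mol to +12.3 kcal/mol, median +10.6 kcal/mol; here it lies inside that range.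

What to try on a further reaction of the class: add 10.6 kcal/mol, allow a margin of 1.7 kcal/mol; at least four cases in five stayed inside that.

This reaction's own sum, 31.9 kcal/mol, misses the computed 31.5 kcal/mol by 0.4 kcal/mol: inside the margin.

How often such an estimate holds was counted on some computed cases of the class; for further cases it may hold less often.

With the geometries unchanged, a better level, ωB97M-V/def2-TZVP, gives this step an electronic barrier of 31.6 kcal/mol.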